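How high is the barrier of this step, and how far does the number differ from one level of theory to another?

Start with the bonds: in `COC[C:6]1([C:9](=O)[N:2]=[N+:8]=[N-:1])CC1>>COC[C:6]1([N:2]=[C:9]=O)CC1.[N:8]#[N:1]`, C6-N2 has to form, while C6-C9 and N2-N8 have to break. C9-N2 rises to a double bond, and N8-N1 becomes a triple bond.

Now read the two sides slowly. On the left, C6 carries C9, and C9 carries N2, the inner nitrogen of the azide group, with N8 and N1 attached to it in a chain. On the right, C6 carries N2, N2 is doubly bonded to C9, and C9 still holds its oxygen, while N8 and N1 have left as a separate nitrogen molecule. So C6 trades C9 for N2 as its neighbour. The three-membered ring at C6 and the methoxymethyl group stand unchanged on both sides.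

As drawn, from left to right, this step is a Curtius rearrangement.

The saddle point and the minima on both sides were optimised at B3LYP-D3(BJ)/def2-SVP, and every other level here is a single point on those structures. That leaves three questions for you. How high does the saddle point lie above the reactant? What number does each other level give for it? And what does the reaction energy come to at each of them?

Energies are given in electronic energy at B3LYP-D3(BJ)/def2-SVP in the gas phase, unless something else is named, and a barrier is counted from the reactant at its lowest located minimum. Take the geometry's own level to begin with: the calculation finds a barrier in electronic energy above the reactant at its lowest located minimum at B3LYP-D3(BJ)/def2-SVP in the gas phase that comes to 41.2 kcal/mol. A single point with another basis set for the same functional yields a barrier in electronic energy above the reactant at its lowest located minimum at B3LYP-D3(BJ)/6-31G(d)//B3LYP-D3(BJ)/def2-SVP in the gas phase that comes to 36.1 kcal/mol. With a second functional on the first basis set, the computed result is a barrier in electronic energy above the reactant at its lowest located minimum at PBE0-D3(BJ)/def2-SVP//B3LYP-D3(BJ)/def2-SVP in the gas phase that comes to 46.6 kcal/mol. A third functional with a further basis set brings a barrier in electronic energy above the reactant at its lowest located minimum at ωB97X-D/def2-TZVP//B3LYP-D3(BJ)/def2-SVP in the gas phase that comes to 37.2 kcal/mol.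

Now the reaction energies, in the same order. For the whole step, the geometry's own level assigns a -41.7 kcal/mol reaction energy in electronic energy between the separate, relaxed molecules of the two sides at B3LYP-D3(BJ)/def2-SVP in the gas phase. The first single point yields a -42.9 kcal/mol reaction energy in electronic energy between the separate, relaxed molecules of the two sides at B3LYP-D3(BJ)/6-31G(d)//B3LYP-D3(BJ)/def2-SVP in the gas phase. The second one comes to a -37.2 kcal/mol reaction energy in electronic energy between the separate, relaxed molecules of the two sides at PBE0-D3(BJ)/def2-SVP//B3LYP-D3(BJ)/def2-SVP in the gas phase. The third one brings a -49.0 kcal/mol reaction energy in electronic energy between the separate, relaxed molecules of the two sides at ωB97X-D/def2-TZVP//B3LYP-D3(BJ)/def2-SVP in the gas phase.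

That leaves your second point, the distance of each single-point barrier from the number at the geometry's own level. Keep the same order of levels here as well. With the other basis set for the same functional, set against B3LYP-D3(BJ)/def2-SVP, B3LYP-D3(BJ)/6-31G(d)//B3LYP-D3(BJ)/def2-SVP lowers the barrier, counted from the reactant at its lowest located minimum, by 5.1 kcal/mol, both in electronic energy in the gas phase. Turning to the second functional, set against B3LYP-D3(BJ)/def2-SVP, PBE0-D3(BJ)/def2-SVP//B3LYP-D3(BJ)/def2-SVP raises the barrier, counted from the reactant at its lowest located minimum, by 5.4 kcal/mol, both in electronic energy in the gas phase. For the third functional, set against B3LYP-D3(BJ)/def2-SVP, ωB97X-D/def2-TZVP//B3LYP-D3(BJ)/def2-SVP lowers the barrier, counted from the reactant at its lowest located minimum, by 4.1 kcal/mol, both in electronic energy in the gas phase.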